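`[BH3-:3][NH3+:4].C/[N:8]=[CH:5]/c1ccoc1`

H4 sits on N4 and H3 on B3, while C5 bears a furan ring and N8 a methyl group: `[BH3-:3][NH3+:4].C/[N:8]=[CH:5]/c1ccoc1>>[BH2:3][NH2:4].C[NH:8][CH2:5]c1ccoc1`.

As drawn, from left to right, this step is a transfer of two hydrogens from an amine borane to an imine.

Which bonds have to change? H4-N8 and H3-C5 form, H4-N4 and B3-H3 break, and C5-N8 drops to a single bond.

How high should the climb be? The forecaster reasoned that the reacting atoms would have to come into a cyclic arrangement. It thought a strong boron-hydrogen bond would cost energy to break.

What should the whole step release? The forecaster argued that two strong new sigma bonds would more than repay those lost. It expected the carbon-nitrogen double bond to be traded for a reasonably strong boron-nitrogen one. It assumed that the lost conjugation between imine and furan ring would cost a little.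

In what follows, the level is ωB97M-V/def2-TZVP//B3LYP-D3(BJ)/def2-SVP in the gas phase and the energies are given in electronic energy, unless something else is named; a barrier is counted from the separated molecules.

The calculation gives the step a 14.0 kcal/mol barrier in electronic energy above the separated molecules at ωB97M-V/def2-TZVP//B3LYP-D3(BJ)/def2-SVP in the gas phase. The blind forecast of 22.0 kcal/mol for the barrier in electronic energy above the separated molecules at ωB97M-V/def2-TZVP//B3LYP-D3(BJ)/def2-SVP in the gas phase was 8.0 kcal/mol too high.

Across the whole step, the computed result is a reaction energy of -25.0 kcal/mol in electronic energy between the separate, relaxed molecules of the two sides at ωB97M-V/def2-TZVP//B3LYP-D3(BJ)/def2-SVP in the gas phase. The blind forecast of -12.0 kcal/mol for the reaction energy in electronic energy between the separate, relaxed molecules of the two sides at ωB97M-V/def2-TZVP//B3LYP-D3(BJ)/def2-SVP in the gas phase was 13.0 kcal/mol too high.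

From where is the barrier counted? The same saddle point also carries a 21.7 kcal/mol barrier in electronic energy above the complex of the two partners at ωB97M-V/def2-TZVP//B3LYP-D3(BJ)/def2-SVP in the gas phase.

How far apart do the two zeros lie on the surface where the geometries were optimised? Counted from the complex of the two partners the barrier in electronic energy at B3LYP-D3(BJ)/def2-SVP in the gas phase is 12.0 kcal/mol higher than counted from the separated molecules. The depth of the complex is no sharp number here: in a double-zeta basis close partners borrow each other's basis functions, and that lowers both the complex and the transition state by a few kcal/mol against the separated molecules.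

What do other levels make of this saddle point? On the geometries optimised at B3LYP-D3(BJ)/def2-SVP, the saddle point's and those of the minima on both sides, the barrier in electronic energy above the separated molecules in the gas phase comes to 7.0 kcal/mol at B3LYP-D3(BJ)/def2-SVP, 11.4 kcal/mol at M06-2X/6-311+G(d,p), 4.6 kcal/mol at PBE0-D3(BJ)/def2-SVP, 13.0 kcal/mol at ωB97X-D/def2-TZVP and 14.0 kcal/mol at ωB97M-V/def2-TZVP.

Each of these can also be read as a shift against the geometry's own level. In electronic energy in the gas phase, the change from B3LYP-D3(BJ)/def2-SVP to M06-2X/6-311+G(d,p)//B3LYP-D3(BJ)/def2-SVP raises the barrier, counted from the separated molecules, by 4.3 kcal/mol. Likewise, in electronic energy in the gas phase, the change from B3LYP-D3(BJ)/def2-SVP to ωB97X-D/def2-TZVP//B3LYP-D3(BJ)/def2-SVP raises the barrier, counted from the separated molecules, by 6.0 kcal/mol. In the opposite direction, in electronic energy in the gas phase, the change from B3LYP-D3(BJ)/def2-SVP to PBE0-D3(BJ)/def2-SVP//B3LYP-D3(BJ)/def2-SVP lowers the barrier, counted from the separated molecules, by 2.4 kcal/mol.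

Last comes the surrounding medium: what do the continuum models do to the barrier? Going from the gas phase to a conductor-like polarizable continuum model of toluene at B3LYP-D3(BJ)/def2-SVP, in electronic energy, raises the barrier, counted from the separated molecules, by 5.6 kcal/mol, and going from the gas phase to the SMD (solvation model based on density) continuum model of toluene at B3LYP-D3(BJ)/def2-SVP, in electronic energy, raises the barrier, counted from the separated molecules, by 5.1 kcal/mol. For the second solvent, going from the gas phase to a conductor-like polarizable continuum model of acetonitrile at B3LYP-D3(BJ)/def2-SVP, in electronic energy, raises the barrier, counted from the separated molecules, by 9.9 kcal/mol, and going from the gas phase to the SMD (solvation model based on density) continuum model of acetonitrile at B3LYP-D3(BJ)/def2-SVP, in electronic energy, raises the barrier, counted from the separated molecules, by 10.2 kcal/mol.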